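What the forecaster could see was the reaction as drawn, the bonds that change, the level, the medium and the question put to it. What it could not see was any number from the calculation: no energy, no length and no bond order.

The reaction, with labels on the reacting atoms, is `c1ccc([N+:4](=[CH2:7])[O-:1])cc1.COB(OC)[C:3]#[CH:5]>>COB(OC)[C:3]1=[CH:5][O:1][N:4](c2ccccc2)[CH2:7]1`. As drawn, from left to right, this step is a 1,3-dipolar cycloaddition of a nitrone to an alkyne. Partner A is `[CH2:7]=[N+:4]([O-:1])c1ccccc1`, which bears O1, N4 and C7, and partner B is `[CH:5]#[C:3]B(OC)OC`, which bears C3 and C5. In partner A, C7 is a methylene carbon joined by a double bond to N4, and N4 carries the phenyl ring and O1, with a formal positive charge on N4 and a formal negative charge on O1. In partner B, C3 and C5 are joined by a triple bond; C3 carries the boron atom with its two methoxy groups, and C5 carries a hydrogen. Two bonds form, C7-C3 and O1-C5. C7-N4 drops to a single bond. The drawn product holds a ring of five atoms, C3, C5, O1, N4 and C7, with a double bond between C3 and C5 and the boron group still on C3.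

From these structures the forecaster reasoned that the boron group on C3 would draw electron density out of the triple bond through its empty p orbital. It reasoned that C5 would then be the electrophilic end of the alkyne, because negative charge arriving at C3 should spread onto boron. It thought that O1 would be the most nucleophilic site of partner A, and it expected the phenyl group on N4 to push density toward that oxygen. The forecaster concluded that O1 and C5 should make the natural pairing. The forecaster expected the O1-C5 distance at the transition state to be clearly shorter than the C7-C3 distance.

The forecaster argued that the linear alkyne would have to bend, and that this should cost energy. It argued that the boron group should lower the acceptor level of the alkyne, and that this should give some of that cost back. It weighed these effects against each other, and it expected the climb from the complex of the two partners to land on one figure. The forecaster pictured both forming bonds still long at the saddle point. It also pictured one of them clearly developed, and it judged that the transition state would be central.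

The optimised saddle point has a single imaginary frequency of 384i cm-1. Of the stretching of the two forming bonds in the imaginary mode, O1-C5 makes up 47%. Turning to the carbon-oxygen contact, the optimised structure has O1-C5 measuring 1.99 Å at the transition state. The forecast of 2.02 Å for O1-C5 came out 0.03 Å too long, which counts as a hit. For the carbon-carbon contact, the same structure has C7-C3 measuring 2.27 Å. The forecast of 2.38 Å for C7-C3 came out 0.11 Å too long, which counts as a hit. In the finished ring the minimum has O1-C5 measuring 1.35 Å at the product end of the path and C7-C3 measuring 1.52 Å.

How far have the bonds come at the saddle point? Bond orders are Wiberg bond orders in the IAO basis and charges are IAO charges, at B3LYP-D3(BJ)/def2-SVP. The two new contacts carry a bond order of 0.38 for O1-C5 at the transition state and a bond order of 0.30 for C7-C3. Among the bonds of the two partners, the structure has a bond order of 1.39 for C7-N4, a bond order of 1.19 for N4-O1 and a bond order of 2.44 for C3-C5. O1-C5 stands at 33% of its change in bond order, and C7-C3 stands at 29% of its change in bond order. On average the two forming bonds stand at 31% of their change in bond order. At the transition state, O1-C5 and C7-C3 are about equally far along, with a synchronicity of 0.94 at the transition state. Along the path the bonds change in one stage. The blind forecast that the transition state would be central does not hold: the saddle point is early.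

The energies come next. Unless something else is named, an energy here is an electronic energy at ωB97M-V/def2-TZVP on geometries from B3LYP-D3(BJ)/def2-SVP in the gas phase and a barrier is counted from the complex of the two partners. Reshaping the first molecule takes 10.4 kcal/mol of electronic energy to distort partner A into its transition-state shape at B3LYP-D3(BJ)/def2-SVP in the gas phase. The second molecule takes 6.6 kcal/mol of electronic energy to distort partner B into its transition-state shape at B3LYP-D3(BJ)/def2-SVP in the gas phase. Against these stands an electronic interaction energy of -15.4 kcal/mol between the two distorted partners at the transition state at B3LYP-D3(BJ)/def2-SVP in the gas phase. For the step as a whole, the calculation gives a -44.5 kcal/mol reaction energy between the minima at the two ends of the path, in electronic energy at ωB97M-V/def2-TZVP//B3LYP-D3(BJ)/def2-SVP in the gas phase. Keeping the structures of the saddle point and of the minima on both sides as B3LYP-D3(BJ)/def2-SVP gave them, the barrier in electronic energy above the complex of the two partners in the gas phase is 10.2 kcal/mol at B3LYP-D3(BJ)/def2-SVP, 9.7 kcal/mol at B3LYP-D3(BJ)/6-31G(d), 7.8 kcal/mol at PBE0-D3(BJ)/def2-SVP, 14.6 kcal/mol at ωB97X-D/def2-TZVP and 13.0 kcal/mol at ωB97M-V/def2-TZVP. The blind forecast of 15.0 kcal/mol for the barrier in electronic energy above the complex of the two partners at ωB97M-V/def2-TZVP//B3LYP-D3(BJ)/def2-SVP in the gas phase came out 2.0 kcal/mol too high, which counts as a hit.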